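`N#CC[C:1]#[N+:8][S-:7].C/[CH:2]=[N:9]/c1ccc([N+](=O)[O-])cc1`

Bonds to make are C1-C2 and S7-N9, in `N#CC[C:1]#[N+:8][S-:7].C/[CH:2]=[N:9]/c1ccc([N+](=O)[O-])cc1>>C[C@@H:2]1[C:1](CC#N)=[N:8][S:7][N:9]1c1ccc([N+](=O)[O-])cc1`.

As drawn, from left to right, this step is a 1,3-dipolar cycloaddition of a nitrile sulfide to an imine. This way round is one of two ways in which these two partners could add; calculation alone does not settle which way such partners take in an experiment.

Left side. One partner is the nitrile sulfide, a chain of C1, N8 and S7: C1 is triple-bonded to N8, and N8 is singly bonded to S7. The formal plus charge is on N8 and the formal minus charge on S7. C1 carries a cyanomethyl group, which is a methylene carbon bearing the cyano group. The other partner is the imine, with C2 double-bonded to N9. C2 carries a methyl group and a hydrogen. N9 carries a para-nitrophenyl group, attached through a ring carbon of the benzene ring.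

Right side. There is one molecule, with a five-membered ring made of C1, C2, N9, S7 and N8. The two ends of the nitrile sulfide meet the two ends of the imine: C1 bonds to C2, and S7 bonds to N9. Nothing breaks outright, and no atom leaves its partner. C1-N8 drops to a double bond, the one double bond of the ring. C2-N9 drops to a single bond. The formal charges on N8 and S7 are gone. S7 now has two single bonds, to N8 and N9. N9 is bonded to three atoms: C2, S7 and the ring carbon of the aryl group. C1 has the cyanomethyl group, C2 and its double bond to N8. C2 has four different substituents: methyl, hydrogen, C1 and N9. It is a stereocentre, and the product is drawn as one enantiomer.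

By reaction energy is meant the difference between the separate, relaxed molecules of the two sides; the geometries come from B3LYP-D3(BJ)/def2-SVP and stay the same at both levels; the comparison is of electronic energies in the gas phase. This step's reaction energy is -33.7 kcal/mol at B3LYP-D3(BJ)/def2-SVP and -40.5 kcal/mol at ωB97M-V/def2-TZVP, a shift of -6.8 kcal/mol. Within the class, over 71 counted steps, the median shift is -5.4 kcal/mol, with eight of ten between -6.6 kcal/mol and -4.4 kcal/mol; this step is not among those counted; it lies under that span. For a further step of this class, its reaction energy at B3LYP-D3(BJ)/def2-SVP less 5.4 kcal/mol stands for the one at ωB97M-V/def2-TZVP, give or take 1.2 kcal/mol (how far that span reaches from its median); what the margin covers is the shift's spread among the counted steps, not the error of either level. On this step: -33.7 kcal/mol less 5.4 kcal/mol gives -39.1 kcal/mol; the value computed at ωB97M-V/def2-TZVP is -40.5 kcal/mol, 1.4 kcal/mol away, outside the margin; without the median shift the two values lie 6.8 kcal/mol apart.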